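`CN(C)C(=O)C(C)(C)[C@:8]1([Cl:7])[N:3]=[N:1]1`

Notes to self, one step to keep straight.

C8 carries Cl7 and a fully substituted carbon with two methyl groups and the dimethylamide group on it, and C8 is also bonded to N1 and N3. These three atoms, C8, N1 and N3, make up a three-membered ring. The carbonyl carbon of the amide stands two bonds away from C8, with that substituted carbon between them, and C8 and its neighbouring carbon both lack hydrogen. N1 and N3 carry nothing outside the ring.

The reaction as drawn: `CN(C)C(=O)C(C)(C)[C@:8]1([Cl:7])[N:3]=[N:1]1>>CN(C)C(=O)C(C)(C)[C:8][Cl:7].[N:3]#[N:1]`.

As drawn, from left to right, this step is a loss of dinitrogen from a diazirine to a carbene.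

The left side is one molecule, `CN(C)C(=O)C(C)(C)[C:8]1([Cl:7])[N:3]=[N:1]1`, and the right side has two. One of them, `[N:3]#[N:1]`, is built from N1 and N3 alone. The other, `CN(C)C(=O)C(C)(C)[C:8][Cl:7]`, is the carbene, with C8 as its carbene carbon. Two bonds break, C8-N3 and C8-N1, and the ring opens up with them. The drawing shows no bond forming between atoms that were unconnected on the left. N3-N1, a double bond in the ring, rises to a triple bond in the free dinitrogen molecule. C8 has four neighbours on the left and two on the right, which leaves two of its valence electrons outside any bond as drawn. Neither side carries a formal charge. Cl7 is the one heteroatom attached directly to the carbene carbon on the right.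

Both reaction energies are differences between the separate, relaxed molecules of the two sides, product side less reactant side; in this class one molecule becomes two; energies, geometries and harmonic frequencies alike come from B3LYP-D3(BJ)/def2-SVP, gas phase; each species counts as an ideal gas at 1 atm, 298.15 K. The electronic reaction energy of this step, 11.5 kcal/mol, becomes -3.0 kcal/mol in free energy: the correction amounts to -14.5 kcal/mol. One molecule ends as two, so vibration has turned into free motion: the entropy term alone comes to -11.7 kcal/mol; zero-point energy and thermal enthalpy make up the other -2.8 kcal/mol of the correction. Over all 8,144 computed steps in which one molecule becomes two, whatever their class, none larger than 24 non-hydrogen atoms, -15.1 kcal/mol is the median correction, and from -17.1 kcal/mol to -13.3 kcal/mol lie four in five; for a step whose class is not counted, that gives: electronic reaction energy less 15.1 kcal/mol, margin 2.0 kcal/mol. The margin is too narrow for some kinds of splitting, though, which take off about 18 kcal/mol. For the 107 steps counted in this class alone the correction has a median of -14.3 kcal/mol and spans -14.8 kcal/mol to -12.9 kcal/mol in four cases of five; this step's own correction lies inside that range. For a further step of the class: take 14.3 kcal/mol off its electronic reaction energy to obtain the one in free energy; margin 1.4 kcal/mol, that range's farthest reach from its median; neither margin says how accurate a reaction energy is at this level: each measures the spread of the correction. This step by the coarser rule: -3.6 kcal/mol, against -3.0 kcal/mol from the calculation, a gap of 0.6 kcal/mol, inside that rule's margin of 2.0 kcal/mol. The class's rule yields 11.5 kcal/mol less 14.3 kcal/mol, that is -2.8 kcal/mol, and leaves 0.2 kcal/mol to the computed -3.0 kcal/mol: inside the class's margin of 1.4 kcal/mol; the nearer estimate is the class's.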